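Two molecules meet: the diene `Cl[C:1]1=[CH:6][CH:2]=[CH:5]C1` and the aldehyde `COC(=O)C[CH:9]=[O:7]`. Chlorine sits on C1, one terminus of the diene. The other terminus, C5, carries only hydrogen, and a ring methylene links the two termini. On the aldehyde, C9 carries a hydrogen and a methylene group that leads to the ester group, and O7 is the carbonyl oxygen.

Which atoms can join? Two bonds form on every path, and there are two ways of pairing the ends. In the ortho pairing C1-C9 and C5-O7 form, as in `Cl[C:1]1=[CH:6][CH:2]=[CH:5]C1.COC(=O)C[CH:9]=[O:7]>>COC(=O)C[C@H:9]1[C@:1]2(Cl)C[C@@H:5]([CH:2]=[CH:6]2)[O:7]1`. In the meta pairing C5-C9 and C1-O7 form, as in `Cl[C:1]1=[CH:6][CH:2]=[CH:5]C1.COC(=O)C[CH:9]=[O:7]>>COC(=O)C[C@@H:9]1[C@@H:5]2C[C@@:1](Cl)([CH:6]=[CH:2]2)[O:7]1`. Each pairing comes as an endo path and an exo path, which makes four paths, and in all of them the reacting atoms form a ring of six atoms at the transition state. C9-O7 drops to a single bond. C1-C6 and C2-C5 drop to single bonds, and C6-C2 rises to a double bond.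

What would one expect from the structures? The forecaster reasoned that the lone pairs on chlorine would push electron density along the diene. It thought that C5 would become the more nucleophilic end and would seek the electrophilic carbon C9. The forecaster argued that oxygen on the chlorine-bearing carbon would be a stabilizing arrangement. The forecaster judged that both meta paths would lie below both ortho paths. The forecaster reasoned that the slim ester arm would lean on the diene in an endo arrangement. The forecaster expected that endo would edge out exo within each pairing, and that the gap between the pairings would be the wider one.

Unless the sentence names something else, read every energy as electronic energy at ωB97M-V/def2-TZVP on geometries from B3LYP-D3(BJ)/def2-SVP in the gas phase and every barrier as measured from the separated molecules. As for the four barriers, the blind forecast that the barriers would rise in the order the endo meta path, the exo meta path, the endo ortho path and the exo ortho path does not hold: in rising order of the barrier in electronic energy above the separated molecules at ωB97M-V/def2-TZVP//B3LYP-D3(BJ)/def2-SVP in the gas phase: the endo meta path, 17.0 kcal/mol, and the endo ortho path, 17.2 kcal/mol, about the same; the exo meta path, 19.5 kcal/mol; the exo ortho path, 20.8 kcal/mol.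

How wide is the spread? The four paths span a range of 3.8 kcal/mol between the lowest and the highest value of the barrier in electronic energy above the separated molecules at ωB97M-V/def2-TZVP//B3LYP-D3(BJ)/def2-SVP in the gas phase in the series. Within the meta pairing, the barrier in electronic energy above the separated molecules at ωB97M-V/def2-TZVP//B3LYP-D3(BJ)/def2-SVP in the gas phase of the endo meta path lies 2.5 kcal/mol below that of the exo meta path.

What of the two endo paths? The barrier in electronic energy above the separated molecules at ωB97M-V/def2-TZVP//B3LYP-D3(BJ)/def2-SVP in the gas phase of the endo ortho path and that of the endo meta path lie 0.2 kcal/mol apart, which counts as about the same. In the calculation, the endo meta path and the endo ortho path lie too close to name a winner.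

Where do the new bonds stand at the saddle point? The bond orders are of Wiberg's kind, in the IAO basis, at B3LYP-D3(BJ)/def2-SVP. The transition state is central in all four paths. For the meta pairing, C5-C9 has made 56% of its change in bond order at the transition state of the endo meta path, and C1-O7 has made 32% of its change in bond order. C5-C9 is further along than C1-O7 at the transition state of the endo meta path. Then comes the exo partner: C5-C9 has made 56% of its change in bond order at the transition state of the exo meta path, and C1-O7 has made 31% of its change in bond order. Here too, at the transition state of the exo meta path, C5-C9 is further along than C1-O7.

The ortho pairing has other atoms in its new bonds. C1-C9 has made 53% of its change in bond order at the transition state of the endo ortho path, and C5-O7 has made 39% of its change in bond order. On its exo partner, C1-C9 has made 53% of its change in bond order at the transition state of the exo ortho path, and C5-O7 has made 40% of its change in bond order.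

How evenly do the two bonds form across the four paths? In rising order of the synchronicity at the transition state: the exo meta path, 0.71, and the endo meta path, 0.72, about the same; the endo ortho path, 0.85, and the exo ortho path, 0.86, about the same.

What remains is the energy of the products, each a bicyclic ring system with C1 and C5 at its bridgeheads. The ortho pairing shows a reaction energy of -14.3 kcal/mol in electronic energy between the separate, relaxed molecules of the two sides at ωB97M-V/def2-TZVP//B3LYP-D3(BJ)/def2-SVP in the gas phase on the endo ortho path. Beside it stands a reaction energy of -14.0 kcal/mol in electronic energy between the separate, relaxed molecules of the two sides at ωB97M-V/def2-TZVP//B3LYP-D3(BJ)/def2-SVP in the gas phase on the exo ortho path. The meta pairing shows a reaction energy of -15.0 kcal/mol in electronic energy between the separate, relaxed molecules of the two sides at ωB97M-V/def2-TZVP//B3LYP-D3(BJ)/def2-SVP in the gas phase on the exo meta path. Beside it stands a reaction energy of -15.4 kcal/mol in electronic energy between the separate, relaxed molecules of the two sides at ωB97M-V/def2-TZVP//B3LYP-D3(BJ)/def2-SVP in the gas phase on the endo meta path.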